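In `[CH3:8][CH:6](N)O`, C6 carries an amino group, a hydroxyl group, the hydrogen H6 and the methyl carbon C8, and H8 is one of the three hydrogens on C8. In `C=N[N:5]=[CH2:2]`, the methylene end C2 is doubly bonded to N5, and N5 is joined to the second nitrogen of the chain, which carries the other methylene end.

Which bonds have to change? The step is written `C=N[N:5]=[CH2:2].N[CH:6](O)[CH3:8]>>N[C:6](O)=[CH2:8].C=N[NH:5][CH3:2]`. H8 passes from C8 to C2, and H6 passes from C6 to N5. C8-H8 and C6-H6 break, while H8-C2 and H6-N5 form. C6-C8 rises to a double bond, giving `[CH2:8]=[C:6](N)O`, and C2-N5 drops to a single bond, giving `C=N[NH:5][CH3:2]`. At the saddle point, the reacting atoms H8, C2, N5, H6, C6 and C8 form a ring of six atoms.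

The saddle point and the minima on both sides were optimised at B3LYP-D3(BJ)/def2-SVP. The levels B3LYP/def2-SVP, M06-2X/def2-TZVP and ωB97M-V/def2-TZVP are single points on those geometries. What follows is electronic energy at B3LYP-D3(BJ)/def2-SVP in the gas phase wherever nothing else is named, with each barrier counted from the separated molecules.

What does each of the other levels do to the barrier? The level that keeps the basis set comes first: going from B3LYP-D3(BJ)/def2-SVP to B3LYP/def2-SVP//B3LYP-D3(BJ)/def2-SVP, in electronic energy in the gas phase, raises the barrier, counted from the separated molecules, by 5.9 kcal/mol. The two remaining levels share a basis set. For the first of them, going from B3LYP-D3(BJ)/def2-SVP to M06-2X/def2-TZVP//B3LYP-D3(BJ)/def2-SVP, in electronic energy in the gas phase, raises the barrier, counted from the separated molecules, by 13.8 kcal/mol. For the second, going from B3LYP-D3(BJ)/def2-SVP to ωB97M-V/def2-TZVP//B3LYP-D3(BJ)/def2-SVP, in electronic energy in the gas phase, raises the barrier, counted from the separated molecules, by 15.4 kcal/mol.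

How high is the barrier at each level? In the calculation, the barrier in electronic energy above the separated molecules in the gas phase, always with the saddle point and the minima on both sides as optimised at B3LYP-D3(BJ)/def2-SVP, comes to 43.4 kcal/mol at B3LYP-D3(BJ)/def2-SVP, 49.3 kcal/mol at B3LYP/def2-SVP, 57.2 kcal/mol at M06-2X/def2-TZVP and 58.8 kcal/mol at ωB97M-V/def2-TZVP.

What energy separates the two sides of the step? The geometry's own level gives a reaction energy of -3.4 kcal/mol in electronic energy between the separate, relaxed molecules of the two sides at B3LYP-D3(BJ)/def2-SVP in the gas phase. Next comes a reaction energy of -3.3 kcal/mol in electronic energy between the separate, relaxed molecules of the two sides at B3LYP/def2-SVP//B3LYP-D3(BJ)/def2-SVP in the gas phase. Then comes a reaction energy of -1.4 kcal/mol in electronic energy between the separate, relaxed molecules of the two sides at M06-2X/def2-TZVP//B3LYP-D3(BJ)/def2-SVP in the gas phase. The remaining level gives a reaction energy of -0.2 kcal/mol in electronic energy between the separate, relaxed molecules of the two sides at ωB97M-V/def2-TZVP//B3LYP-D3(BJ)/def2-SVP in the gas phase.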